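Student: If a paper quotes a barrier for this rearrangement, how far does that number depend on the level at which it was obtained?

Tutor: Let us begin with the bonds. In `C[C:6](=[CH2:4])[O:8][CH2:9]/[CH:7]=[CH:3]/C(F)(F)F` the bond C4-C3 forms and the bond O8-C9 breaks. Around these two, the drawn structures show four adjustments. C6-O8 rises to a double bond, which gives the ketone of the product. C9-C7 rises to a double bond, which gives the vinyl group. C4-C6 drops to a single bond. C7-C3 drops to a single bond. The product is `[CH2:9]=[CH:7][C@@H:3]([CH2:4][C:6](C)=[O:8])C(F)(F)F`, and C3, the carbon that bears the trifluoromethyl group, has become a stereocentre. At the saddle point the reacting atoms C3, C4, C6, O8, C9 and C7 form a ring of six atoms, and its shape is a chair.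

Now to how the work was organised. The saddle point and the minima on both sides were optimised at B3LYP-D3(BJ)/def2-SVP, and every other level is a single point on those geometries. Before any energy, the convention: energies are given in electronic energy at B3LYP-D3(BJ)/def2-SVP in the gas phase, unless something else is named, and a barrier is counted from the reactant at its lowest located minimum.

What is open, then? How high is the barrier at the level of the geometries? What do the other three levels give on the same structures? By how much does each one differ from the geometry's own level?

For the climb out of the reactant, the optimisation level yields a barrier of 26.5 kcal/mol in electronic energy above the reactant at its lowest located minimum at B3LYP-D3(BJ)/def2-SVP in the gas phase. Next in line stands a barrier of 29.2 kcal/mol in electronic energy above the reactant at its lowest located minimum at B3LYP/6-31G(d)//B3LYP-D3(BJ)/def2-SVP in the gas phase. Turning to the other family of levels, we meet a barrier of 31.3 kcal/mol in electronic energy above the reactant at its lowest located minimum at M06-2X/6-31G(d)//B3LYP-D3(BJ)/def2-SVP in the gas phase. The last single point supplies a barrier of 33.0 kcal/mol in electronic energy above the reactant at its lowest located minimum at M06-2X/def2-TZVP//B3LYP-D3(BJ)/def2-SVP in the gas phase.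

The reaction energies deserve a look of their own. The geometry's own level has a -21.8 kcal/mol reaction energy in electronic energy between the separate, relaxed molecules of the two sides at B3LYP-D3(BJ)/def2-SVP in the gas phase. Then comes a -19.6 kcal/mol reaction energy in electronic energy between the separate, relaxed molecules of the two sides at B3LYP/6-31G(d)//B3LYP-D3(BJ)/def2-SVP in the gas phase. After that we find a -21.6 kcal/mol reaction energy in electronic energy between the separate, relaxed molecules of the two sides at M06-2X/6-31G(d)//B3LYP-D3(BJ)/def2-SVP in the gas phase. The fourth entry is a -19.6 kcal/mol reaction energy in electronic energy between the separate, relaxed molecules of the two sides at M06-2X/def2-TZVP//B3LYP-D3(BJ)/def2-SVP in the gas phase.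

Finally the shifts against the geometry's own level, in the same order. In electronic energy in the gas phase, the change from B3LYP-D3(BJ)/def2-SVP to B3LYP/6-31G(d)//B3LYP-D3(BJ)/def2-SVP raises the barrier, counted from the reactant at its lowest located minimum, by 2.6 kcal/mol. In electronic energy in the gas phase, the change from B3LYP-D3(BJ)/def2-SVP to M06-2X/6-31G(d)//B3LYP-D3(BJ)/def2-SVP raises the barrier, counted from the reactant at its lowest located minimum, by 4.7 kcal/mol. In electronic energy in the gas phase, the change from B3LYP-D3(BJ)/def2-SVP to M06-2X/def2-TZVP//B3LYP-D3(BJ)/def2-SVP raises the barrier, counted from the reactant at its lowest located minimum, by 6.5 kcal/mol.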